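Picture yourself in the forecaster's seat. What do you have in front of you? The structures, the list of bonds that change, and the kind of calculation that will be asked for. What do you lack? Every number. The starting molecule is `C[C:8]1(C)[NH:1][NH:4][CH2:6][CH:9]1O`, a five-membered ring. Walk round it: N1 is bonded to N4, N4 to the methylene carbon C6, C6 to C9, which bears the hydroxyl group, and C9 to C8, which bears two methyl groups and is joined back to N1. The products are `[H]/[N:4]=[NH+:1]/[C-:8](C)C` and `O[CH:9]=[CH2:6]`. In the step C8-C9 breaks and C6-N4 breaks. C9 and C6 leave as the two carbons of the enol, drawn with a double bond between them. The fragment of N4, N1 and C8 is drawn with a double bond between N1 and N4, a positive formal charge on N1 and a negative one on C8. No hydrogen changes its place.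

How did the forecaster get from there to a barrier? The forecaster reasoned that the reverse step, the joining of the charged fragment to the enol, should be easy and should release much energy. The forecaster concluded that the ring opening should therefore pay a high price in energy. It reasoned that the price should be the cost of two bond cleavages minus what the new double bonds give back. The forecaster judged that the charged fragment would be high in energy, and that the hydroxyl group would do only a little for the enol.

And the geometry? The forecaster expected the two bonds to be stretched unequally at the saddle point. It reasoned that the two methyl groups should ease the flattening of C8, and that the hydroxyl group on C9 should help the developing double bond. The forecaster thought that N4 would keep its lone pair, and that C6-N4 should for this reason be the less stretched of the two. Where on the path should the saddle point lie? The forecaster reasoned that so costly a step should have a late transition state, and that this state would look like the separated fragments.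

Now to the calculation, beginning with the ring before anything has happened. The optimised structure has C8-C9 at 1.59 Å at the reactant end of the path and C6-N4 at 1.46 Å. How long is the carbon-carbon bond at the top of the path? The saddle point shows C8-C9 at 2.26 Å at the transition state. The forecast of 2.30 Å for C8-C9 was 0.04 Å too long, which counts as a hit. The carbon-nitrogen bond comes next, and the calculation finds C6-N4 at 2.26 Å. On this second distance, the forecast of 2.05 Å for C6-N4 was 0.21 Å too short.

Lengths are one way of asking how far a bond has gone; bond orders are another. A word on definitions before you use them: the charges are IAO charges and the bond orders are of Wiberg's kind, in the IAO basis, at B3LYP-D3(BJ)/def2-SVP. At the saddle point you find a C8-C9 bond order of 0.31 at the transition state and a C6-N4 bond order of 0.35. In terms of progress, the two breaking bonds have made 66% of their change in bond order on average. The bonds that stay in the fragments are changed too, with a C8-N1 bond order of 1.29 and a C9-C6 bond order of 1.54. As for the place of the saddle point on the path, the blind forecast that the transition state would be late holds: the saddle point is late.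

What remains is the energy, and you need the convention for it: barriers are counted from the minimum at the reactant end of the path; unless something else is named they are given in electronic energy, in the gas phase, at ωB97M-V/def2-TZVP//B3LYP-D3(BJ)/def2-SVP. The ring opening costs a reaction energy of 41.2 kcal/mol in electronic energy between the minima at the two ends of the path at ωB97M-V/def2-TZVP//B3LYP-D3(BJ)/def2-SVP in the gas phase. How high is the top? The climb comes out as a 58.0 kcal/mol barrier in electronic energy above the minimum at the reactant end of the path at ωB97M-V/def2-TZVP//B3LYP-D3(BJ)/def2-SVP in the gas phase. Set against that number, the blind forecast of 49.0 kcal/mol for the barrier in electronic energy above the minimum at the reactant end of the path at ωB97M-V/def2-TZVP//B3LYP-D3(BJ)/def2-SVP in the gas phase was 9.0 kcal/mol too low.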